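How high is the barrier here? I turn to the drawing. `Cn1cnc(S(=O)(=O)Nc2cccc(-c3cs[c:6]([NH:7][C:5](=[O:2])[CH3:3])[n:1]3)c2)c1` The step is a turn around the carbon-nitrogen bond of an N-aryl amide. I read the chain from the far end. A methyl group sits on an imidazole ring, and that ring carries a sulfonyl group. The sulfonyl sulfur holds a nitrogen, and that nitrogen holds a benzene ring. The benzene ring bears a thiazole ring at its meta position. In the thiazole, C6 stands between N1 and the ring sulfur. N7 hangs on C6 and carries H7. C5 sits on N7, with O2 and the methyl carbon C3 on it. The origin of the energies and geometries is OrbMol v2, a neural network potential. My axis is C5-N7. O2 and C3 stand at one end of it. C6 and H7 stand at the other. The sulfonyl arm and the far rings ride behind C6. Start and end are drawn alike. The drawing gives me connections and leaves the shape open. Which group faces O2 at each end? Where do the groups on N7 go at the top of the climb? Does the axis stretch? Does N7 stay in one plane? Does the thiazole stay still?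

I take the sides first. In the first minimum C6 stands on the side of O2, and in the second minimum H7 does. The torsion angle O2-C5-N7-H7 moves from about 180° through 77° in the transition state to about 5°. The torsion O2-C5-N7-C6 reads -58° in the transition state, against about 0° in the first minimum and about 180° in the second minimum. At the saddle point both groups on N7 lean toward O2, one on each face of the carbonyl plane. Now I read the bonds. C5-N7 reads 1.46 Å at the saddle point, against 1.37 Å in the first minimum and 1.39 Å in the second minimum. At the saddle point C5-C3 measures 1.49 Å; it is 1.51 Å in the first minimum and 1.50 Å in the second minimum. I look at the centre of the turn. The sum of the three bond angles at N7 moves from 360° through about 345° at the saddle point to 360°. The group joined through N7-C6 turns as well. In the first minimum the twist about N7-C6 (zero when flat) is about 0°, at the saddle point about 35°, in the second minimum about 15°. The potential imitates ωB97M-V with def2-TZVPD. I go on to the energies. The zero is the starting form, in gas-phase electronic energy. The step has a barrier of 17.6 kcal/mol. The barrier is that of one starting conformer. I also read a barrier of 13.5 kcal/mol for the way back. The step ends 4.1 kcal/mol above its start. Only one of the two paths over the top was calculated.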